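In `Fc1ccc(C[C:9]#[CH:6])cc1`, C6 carries one hydrogen and its link to C9, while C9 carries a methylene group that joins it to a benzene ring with a fluorine atom at the opposite position. In `C1CO[BH:7]O1`, B7 carries H7 and two oxygen atoms, and these oxygens are part of a five-membered ring with B7 and two methylene carbons. The step as drawn is `Fc1ccc(C[C:9]#[CH:6])cc1.C1CO[BH:7]O1>>Fc1ccc(C/[CH:9]=[CH:6]/[B:7]2OCCO2)cc1`.

As drawn, from left to right, this step is a hydroboration of an alkyne by a free monomeric borane, boron and hydrogen adding to one side over four centres.

The drawing states what has to change: C6-B7 forms, C9-H7 forms and B7-H7 breaks. C6-C9 is drawn triple on the left and double on the right. C6 keeps its own hydrogen, C9 keeps the methylene group, and the five-membered ring around B7 stays intact.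

The saddle point of this step and the minima on both sides were optimised at B3LYP-D3(BJ)/def2-SVP, and every other level discussed here is a single point on those geometries. How high is the barrier to this step, and how far does that number differ from one level to another? How much energy does the whole step release?

The setting, unless another is named: electronic energy, B3LYP-D3(BJ)/def2-SVP, the gas phase, with a barrier measured from the separated molecules.

Three further levels stand beside the geometry's own, and the discussion takes one functional at two basis sets before turning to another functional. For the first of these levels, in electronic energy in the gas phase, the change from B3LYP-D3(BJ)/def2-SVP to M06-2X/6-31G(d)//B3LYP-D3(BJ)/def2-SVP moves the barrier, counted from the separated molecules, by 0.5 kcal/mol: the two values count as about the same. The same functional with its second basis set brings a shift of its own: in electronic energy in the gas phase, the change from B3LYP-D3(BJ)/def2-SVP to M06-2X/6-311+G(d,p)//B3LYP-D3(BJ)/def2-SVP raises the barrier, counted from the separated molecules, by 2.3 kcal/mol. The remaining level has a different functional and a different basis set, and in electronic energy in the gas phase, the change from B3LYP-D3(BJ)/def2-SVP to ωB97M-V/def2-TZVP//B3LYP-D3(BJ)/def2-SVP raises the barrier, counted from the separated molecules, by 2.0 kcal/mol.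

Now the barriers themselves, in the same sequence. The geometry's own level gives a barrier of 30.1 kcal/mol at B3LYP-D3(BJ)/def2-SVP in the gas phase, in electronic energy, above the separated molecules. The first single point yields a barrier of 30.6 kcal/mol at M06-2X/6-31G(d)//B3LYP-D3(BJ)/def2-SVP in the gas phase, in electronic energy, above the separated molecules. Next comes a barrier of 32.4 kcal/mol at M06-2X/6-311+G(d,p)//B3LYP-D3(BJ)/def2-SVP in the gas phase, in electronic energy, above the separated molecules. The sequence closes with a barrier of 32.1 kcal/mol at ωB97M-V/def2-TZVP//B3LYP-D3(BJ)/def2-SVP in the gas phase, in electronic energy, above the separated molecules.

The other end of the step is the open-chain product `Fc1ccc(C/C=C/B2OCCO2)cc1`, with boron on the terminal carbon and its ring in place. For the passage from the two starting molecules to this product, the calculation has a reaction energy of -53.4 kcal/mol at B3LYP-D3(BJ)/def2-SVP in the gas phase, in electronic energy, between the separate, relaxed molecules of the two sides. The first single point gives a reaction energy of -51.3 kcal/mol at M06-2X/6-31G(d)//B3LYP-D3(BJ)/def2-SVP in the gas phase, in electronic energy, between the separate, relaxed molecules of the two sides. Its companion with the second basis set comes to a reaction energy of -48.8 kcal/mol at M06-2X/6-311+G(d,p)//B3LYP-D3(BJ)/def2-SVP in the gas phase, in electronic energy, between the separate, relaxed molecules of the two sides. For the remaining level, the figure is a reaction energy of -49.7 kcal/mol at ωB97M-V/def2-TZVP//B3LYP-D3(BJ)/def2-SVP in the gas phase, in electronic energy, between the separate, relaxed molecules of the two sides.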